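`CC(=O)[C:9]1=[CH:6][C@H:8](c2ccccc2)[S:7](=O)(=O)[CH2:4]1`

One position varies here: the group on C9. Four groups go there: acetyl, methoxycarbonyloxy, methyl and methoxymethyl. Everything else in the molecule stays put. I read one member closely and carry the reading over to the other three. I take the acetyl member: `CC(=O)[C:9]1=[CH:6][C@H:8](c2ccccc2)[S:7](=O)(=O)[CH2:4]1>>CC(=O)[C:9](/[CH:6]=[CH:8]/c1ccccc1)=[CH2:4].O=[S:7]=O`.

I walk round the ring: S7, C4, C9, C6, C8, and back to S7. That is five atoms. S7 carries two oxygens. C9 and C6 share the ring double bond. C8 carries a phenyl group and one hydrogen, and it is the stereocentre. C4 is a methylene.

What has to happen? S7 leaves with its two oxygens as sulfur dioxide, `O=[S:7]=O`. C8-S7 breaks. C4-S7 breaks. Two bonds break, and no bond is drawn as new. C8-C6 rises to a double bond. C9-C4 rises to a double bond. C6-C9 drops to a single bond. The open chain that remains is a diene, `C=C(/C=C/c1ccccc1)C(C)=O`. All four members share these five changes.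

I write down what is open. How high is the climb out of the ring? Does that height shift from member to member? Do the two breaking bonds go at one pace? Which other quantity moves along with the barrier?

Now what differs. The varied group sits on C9, a carbon of the ring double bond. C9 is bonded to C4, and C4 is bonded to S7. One atom stands between C9 and S7 on that side. On the other side C6 and C8 stand between them. Neither breaking bond touches C9.

I sort the four by the atom that joins the group to C9. In `CC(=O)C1=C[C@H](c2ccccc2)S(=O)(=O)C1` it is the carbonyl carbon of the acetyl group. In `COC(=O)OC1=C[C@H](c2ccccc2)S(=O)(=O)C1` it is an oxygen, and the group's carbonyl carbon is bonded to that oxygen. In `CC1=C[C@H](c2ccccc2)S(=O)(=O)C1` and `COCC1=C[C@H](c2ccccc2)S(=O)(=O)C1` it is a saturated carbon. That carbon bears three hydrogens in the methyl member, and two hydrogens and a methoxy oxygen in the methoxymethyl member. That gives me three groups: a carbonyl carbon, an oxygen, a saturated carbon.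

Now the height of the climb. I fix the energy scale once: energies are given in electronic energy at ωB97M-V/def2-TZVP//B3LYP-D3(BJ)/def2-SVP in the gas phase, unless something else is named, and a barrier is counted from the reactant at its lowest located minimum. I set the acetyl member beside the methoxycarbonyloxy member, and the barrier in electronic energy above the reactant at its lowest located minimum at ωB97M-V/def2-TZVP//B3LYP-D3(BJ)/def2-SVP in the gas phase for the methoxycarbonyloxy member, 29.2 kcal/mol, is higher than that for the acetyl member, 28.0 kcal/mol. Then I take the two members with a saturated carbon on C9. In the calculation, the barrier in electronic energy above the reactant at its lowest located minimum at ωB97M-V/def2-TZVP//B3LYP-D3(BJ)/def2-SVP in the gas phase for the methyl member, 29.9 kcal/mol, and that for the methoxymethyl member, 29.0 kcal/mol, are about the same. I want the width of the series in one number. The four barriers span a range of 1.9 kcal/mol between the lowest and the highest value of the barrier in electronic energy above the reactant at its lowest located minimum at ωB97M-V/def2-TZVP//B3LYP-D3(BJ)/def2-SVP in the gas phase in the series. Next to it stands a range of 2.0 kcal/mol between the lowest and the highest value of the barrier in electronic energy above the reactant at its lowest located minimum at B3LYP-D3(BJ)/def2-SVP in the gas phase in the series.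

One quantity at a time. The reaction energy comes next: where do the separate diene and sulfur dioxide lie relative to the ring? The four line up in rising order of the reaction energy in electronic energy between the separate, relaxed molecules of the two sides at ωB97M-V/def2-TZVP//B3LYP-D3(BJ)/def2-SVP in the gas phase: the methoxycarbonyloxy member, 14.0 kcal/mol; the methyl member, 15.5 kcal/mol, and the methoxymethyl member, 16.2 kcal/mol, and the acetyl member, 16.3 kcal/mol, about the same.

I turn to the two breaking bonds. I settle the terms before I count anything: the bond orders are of Wiberg's kind, in the IAO basis and the charges are IAO charges, at B3LYP-D3(BJ)/def2-SVP. Where does the saddle point sit on the way from ring to diene? In the calculation, the transition state is central in all four members. Which of the two breaking bonds has moved further there?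

I start with the acetyl member. At the transition state of the acetyl member, C4-S7 is less advanced than C8-S7. In figures, C8-S7 has covered 67% of the way to its product bond order at the transition state of the acetyl member, and C4-S7 has covered 33% of the way to its product bond order.

The methoxycarbonyloxy member comes next. Here C8-S7 has covered 63% of the way to its product bond order at the transition state of the methoxycarbonyloxy member, and C4-S7 has covered 41% of the way to its product bond order.

I move on to the methyl member. For this one, C8-S7 has covered 64% of the way to its product bond order at the transition state of the methyl member, and C4-S7 has covered 38% of the way to its product bond order.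

Then the methoxymethyl member. In its optimised structure, C8-S7 has covered 62% of the way to its product bond order at the transition state of the methoxymethyl member, and C4-S7 has covered 38% of the way to its product bond order.

Now a single distance. How long has C8-S7 grown at the saddle point? I read off C8-S7 at 2.50 Å at the transition state of the acetyl member and C8-S7 at 2.47 Å at the transition state of the methoxycarbonyloxy member. The remaining pair gives C8-S7 at 2.49 Å at the transition state of the methyl member and C8-S7 at 2.46 Å at the transition state of the methoxymethyl member.

One atom is still open: S7, the atom that leaves. What charge does it carry at the saddle point, member by member? The optimised structures show 1.54 e on S7 at the transition state of the acetyl member and 1.51 e on S7 at the transition state of the methoxycarbonyloxy member. The remaining pair shows 1.52 e on S7 at the transition state of the methyl member and 1.52 e on S7 at the transition state of the methoxymethyl member.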